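On seeing the structures, the forecaster thought of a shift of one alkyl carbon across a two-atom unit. The starting molecule is `CC(C)C[CH2:8][N+:2]#[C-:7]`, and what comes out is `CC(C)C[CH2:8][C:7]#[N:2]`. As drawn, C8 is a methylene carbon that hangs on N2, while C7 is the terminal carbon with the formal negative charge. In the product C8 hangs on C7, and N2 is the terminal atom. The bond C8-N2 breaks and the bond C8-C7 forms. No second molecule takes part.

The forecaster pictured C8 bridging N2 and C7 in a triangle while the link between N2 and C7 would persist. It reasoned that the cost would come from bending the straight unit and from partly giving up the old bond. The forecaster argued that a primary alkyl carbon should be poor at carrying the cation-like character of a migrating carbon, so the climb was expected to be like that of a plain methyl shift. The branching further down the chain was thought to be too remote to help. On the geometry, the forecaster reasoned that the bridged arrangement should be nearly balanced, and that both changing bonds would be stretched to similar lengths. The saddle point was expected to be central.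

What has to be known first? Whether the triangle is one event or several. In the calculation, the path has a single stage.

How long are the two bonds to C8 where the energy peaks? A reference for each is needed. The forming bond ends at a C8-C7 distance of 1.46 Å at the product end of the path, and the optimised saddle point has a C8-C7 distance of 1.82 Å at the transition state. On this length, the forecast of 1.88 Å for C8-C7 was 0.06 Å too long, which counts as a hit. The other bond starts from a C8-N2 distance of 1.42 Å at the reactant end of the path. At the top of the path the computed structure shows a C8-N2 distance of 1.88 Å at the transition state. The forecast of 1.85 Å for C8-N2 was 0.03 Å too short, which counts as a hit.

Lengths of two different kinds of bond are awkward to set side by side. What else can be asked of the bonding? A convention comes before the answer: charges are IAO charges and bond orders are Wiberg bond orders in the IAO basis, at B3LYP-D3(BJ)/def2-SVP. The saddle point has C8-C7 with a bond order of 0.53 at the transition state and C8-N2 with a bond order of 0.44. Counted against the whole change of each bond, C8-C7 stands at 49% of its change in bond order, and C8-N2 stands at 58% of its change in bond order. For the pair, the two forming and breaking bonds have made 53% of their change in bond order on average. The same analysis yields a synchronicity of 0.92 at the transition state. Where on the path, then, does the saddle point lie? As to its position, the blind forecast that the transition state would be central holds: the saddle point is central.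

Where does the charge sit in the three reacting atoms? The migrating carbon is C8 with a charge of -0.14 e at the reactant end of the path and C8 with a charge of -0.12 e at the transition state. The terminal carbon is C7 with a charge of -0.10 e at the reactant end of the path and C7 with a charge of -0.09 e at the transition state. The nitrogen is N2 with a charge of -0.12 e at the reactant end of the path and N2 with a charge of -0.22 e at the transition state.

Only now the energies, and a sceptic asks from where and how they are counted: barriers are counted from the minimum at the reactant end of the path; unless something else is named they are given in electronic energy, in the gas phase, at ωB97M-V/def2-TZVP//B3LYP-D3(BJ)/def2-SVP. What lies at the end of the path? The rearrangement has a reaction energy in electronic energy between the minima at the two ends of the path at ωB97M-V/def2-TZVP//B3LYP-D3(BJ)/def2-SVP in the gas phase that comes to -20.8 kcal/mol.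

How high is the climb, and how does the answer depend on the method used? The method of the geometry itself yields a barrier of 43.2 kcal/mol in electronic energy above the minimum at the reactant end of the path at B3LYP-D3(BJ)/def2-SVP in the gas phase. A second functional on the same geometries puts it at a barrier of 38.8 kcal/mol in electronic energy above the minimum at the reactant end of the path at M06-2X/def2-TZVP//B3LYP-D3(BJ)/def2-SVP in the gas phase. The third description has a barrier of 37.7 kcal/mol in electronic energy above the minimum at the reactant end of the path at ωB97M-V/def2-TZVP//B3LYP-D3(BJ)/def2-SVP in the gas phase. Against that number, the blind forecast of 38.0 kcal/mol for the barrier in electronic energy above the minimum at the reactant end of the path at ωB97M-V/def2-TZVP//B3LYP-D3(BJ)/def2-SVP in the gas phase was 0.3 kcal/mol too high, which counts as a hit.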